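Bonds to make and break, from `C[C:7](/[CH:5]=[C:4](/C(=O)C(F)(F)F)[CH:8]=[CH2:3])=[C:6]=O>>C[C:7]1=[CH:5][C:4](C(=O)C(F)(F)F)=[CH:8][CH2:3][C:6]1=O`: C6-C3 forms, and no bond breaks as drawn. That one new bond joins C6, the ketene carbon, which keeps its oxygen, to C3, the methylene end of the vinyl arm. The rest is shuffling along the chain: C7-C5 and C4-C8 rise to double bonds, while C6-C7, C5-C4 and C8-C3 drop to single bonds. The drawn product `CC1=CC(C(=O)C(F)(F)F)=CCC1=O` has a six-membered ring.

As drawn, from left to right, this step is a six-electron ring closure of a dienylketene to a cyclohexa-2,4-dienone.

Note the substituents. A methyl group stands on C7, right next to the ketene carbon. C4 carries a carbonyl group bearing a trifluoromethyl group. C6 and C3, the two atoms that have to meet, carry neither group.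

Questions to keep in mind. How close are C6 and C3 at the transition state? How far has the new bond come there, and where have the bonds along the chain got to? Does charge shift on the two ends of the new bond? And then, how high is the barrier, and where does the step end?

For the bond analysis, the charges are IAO charges and the bond orders are of Wiberg's kind, in the IAO basis, at B3LYP-D3(BJ)/def2-SVP. The optimised transition state has a C6-C3 distance of 2.26 Å at the transition state, to set beside a C6-C3 distance of 1.53 Å at the product end of the path. In bond-order terms the new link shows a C6-C3 bond order of 0.24 at the transition state, and C6-C3 has covered 23% of the way to its product bond order. The saddle point is early.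

Now the chain. The saddle point has a C7-C5 bond order of 1.33 at the transition state and a C4-C8 bond order of 1.18. It also has a C6-C7 bond order of 1.39, a C5-C4 bond order of 1.43 and a C8-C3 bond order of 1.66. Along the path the bonds change in one stage.

On to the charges at the two ends of the new bond. The ketene carbon carries 0.46 e on C6 at the reactant end of the path, and then 0.42 e on C6 at the transition state. The methylene end carries -0.28 e on C3 at the reactant end of the path, and then -0.31 e on C3 at the transition state.

Now the energies. What follows is electronic energy at ωB97M-V/def2-TZVP on geometries from B3LYP-D3(BJ)/def2-SVP in the gas phase wherever nothing else is named, with each barrier counted from the minimum at the reactant end of the path. The calculation puts the climb at a 7.9 kcal/mol barrier in electronic energy above the minimum at the reactant end of the path at ωB97M-V/def2-TZVP//B3LYP-D3(BJ)/def2-SVP in the gas phase. The step ends with a reaction energy of -32.3 kcal/mol in electronic energy between the minima at the two ends of the path at ωB97M-V/def2-TZVP//B3LYP-D3(BJ)/def2-SVP in the gas phase.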